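The methylthio member: `CCC(=O)[N-:4][N+:5](C)=[CH2:8].CS[C:9]#[CH:1]>>CCC(=O)[N:4]1[N:5](C)[CH2:8][CH:1]=[C:9]1SC`. The methyl member: `CCC(=O)[N-:4][N+:5](C)=[CH2:8].C[C:9]#[CH:1]>>CCC(=O)[N:4]1[N:5](C)[CH2:8][CH:1]=[C:9]1C`.

Taken from left to right as drawn, each of the two reactions is a 1,3-dipolar cycloaddition of an azomethine imine to an alkyne.

One change separates the two: the group on C9 is methylthio in the methylthio member and methyl in the methyl member. Everything else here holds for both reactions, so I write it once. The left-hand side has two separate molecules. The first is the same azomethine imine in each case: N4 carries the propanoyl group and a negative formal charge, while N5 carries a methyl group and a positive formal charge and is double-bonded to the methylene carbon C8. The second is a terminal alkyne, with C1 as the end bearing hydrogen and C9 as the substituted end. The right-hand side has one molecule, an uncharged five-membered ring made of N4, N5, C8, C1 and C9. Its new bonds are C8-C1 and N4-C9. No bond is gone outright. C8-N5 is double on the left and single on the right; C1-C9 is triple on the left and double on the right. The changed group sits directly on C9, an atom whose bonds change, on each side: at the alkyne end on the left, and on the ring carbon bonded to N4 on the right.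

Gas phase and electronic energy are common to the four reaction energies; reaction energies are ranked with their signs, the more negative being the lower, and not ranked at 1.0 kcal/mol or less apart; reactants and products keep the structures optimised at B3LYP-D3(BJ)/def2-SVP, at whichever level their energy is computed; both reaction energies are defined alike: the difference between the separate, relaxed molecules of the two sides, with the left-hand side subtracted.

The methylthio member has a reaction energy of -58.7 kcal/mol at M06-2X/def2-TZVP, the methyl member one of -60.0 kcal/mol; the two differ by 1.3 kcal/mol, with the methyl member the lower.

At ωB97M-V/def2-TZVP the reaction energy of the methylthio member is -62.0 kcal/mol and that of the methyl member -63.0 kcal/mol; the two differ by 1.0 kcal/mol: too close to call.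

The difference, the methyl member's reaction energy less the methylthio member's, is itself a reaction energy: that of a formal exchange, the methyl member's reaction run forwards and the methylthio member's run backwards.

From M06-2X/def2-TZVP to ωB97M-V/def2-TZVP, -3.3 kcal/mol is the shift of the methylthio member's reaction energy and -3.0 kcal/mol that of the methyl member's; with its sign, the difference is -1.3 kcal/mol before and -1.0 kcal/mol after the change, 0.3 kcal/mol apart.

From 257 reactions of this class 263 pairs were formed and counted: a pair's difference changes by a median of 0.3 kcal/mol, against 3.2 kcal/mol for a reaction energy alone, both as sizes; in eight pairs out of ten the change is 0.6 kcal/mol or less; a lower member can be named at M06-2X/def2-TZVP in 212 pairs: at ωB97M-V/def2-TZVP the same member is lower in 202, the other in none, and the call is too close in 10; this pair is one of the pairs counted for the class.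

In the case of one more pair from this class, the difference at M06-2X/def2-TZVP serves as the estimate at ωB97M-V/def2-TZVP, to within 0.6 kcal/mol eight times out of ten; the ranking is kept in 202 of 212 ranked pairs; one reaction energy alone shifts by 3.2 kcal/mol in the median, at least double the 0.3 kcal/mol of a difference; agreement between the two settings is counted; the accuracy of either level is a separate matter.

Carried over unchanged, this pair's difference would be off by 0.3 kcal/mol, within the 0.6 kcal/mol allowed; the methyl member lies lower at M06-2X/def2-TZVP, while at ωB97M-V/def2-TZVP no lower member can be named.

How often such an estimate holds was counted on some computed cases of the class; for further cases it may hold less often.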